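`CO[C@@:7]1(C[Si](C)(C)C)[CH:3]=[CH:5][C:6]1=O`

The reactant is a cyclic ketone. C7 carries a methoxy group and a trimethylsilylmethyl group, and it is bonded to the carbonyl carbon C6 and to C3. C3 and C5 are joined by the ring double bond, and C5 is bonded to C6. The reaction as drawn is `CO[C@@:7]1(C[Si](C)(C)C)[CH:3]=[CH:5][C:6]1=O>>CO/[C:7](C[Si](C)(C)C)=[CH:3]/[CH:5]=[C:6]=O`. The step drawn here, read from left to right, is an electrocyclic ring opening of a cyclobutenone to a vinylketene. The drawn product has lost C6-C7, C6-C5 and C3-C7 appear as double bonds, and C5-C3 appears as a single bond. No new bond forms between atoms that were apart in the reactant.

The forecaster reasoned that cyclobutenones should open more easily than plain cyclobutenes because the ketene taking shape would accept electron density. It reasoned that the methoxy group should ease the opening further on rotating outward, because its lone pair would mix into the breaking ring bond. The forecaster thought that the carbon-silicon bond of the trimethylsilylmethyl group would add a further stabilization of the transition state. The barrier was expected to lie noticeably below that of an unsubstituted cyclobutenone. The forecaster assumed that the parent ring opening would be close to thermoneutral. It reasoned that the extended conjugation of the product should favour the open form here, and it expected the opening to be mildly downhill.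

Now for the height of the climb. Barriers are counted from the reactant at its lowest located minimum; unless something else is named they are given in electronic energy, in the gas phase, at ωB97M-V/def2-TZVP//B3LYP-D3(BJ)/def2-SVP. The opening has a barrier in electronic energy above the reactant at its lowest located minimum at ωB97M-V/def2-TZVP//B3LYP-D3(BJ)/def2-SVP in the gas phase that comes to 27.8 kcal/mol. As for that height, the blind forecast of 27.0 kcal/mol for the barrier in electronic energy above the reactant at its lowest located minimum at ωB97M-V/def2-TZVP//B3LYP-D3(BJ)/def2-SVP in the gas phase was 0.8 kcal/mol too low, which counts as a hit.

The minimum at the reactant end of the path offers a starting point of its own, and from it the calculation finds a barrier in electronic energy above the minimum at the reactant end of the path at ωB97M-V/def2-TZVP//B3LYP-D3(BJ)/def2-SVP in the gas phase that comes to 27.9 kcal/mol.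

The choice of method comes next. Keeping the structures of the saddle point and of the minima on both sides as B3LYP-D3(BJ)/def2-SVP gave them, the barrier in electronic energy above the reactant at its lowest located minimum in the gas phase is 24.4 kcal/mol at B3LYP-D3(BJ)/def2-SVP, 22.5 kcal/mol at B3LYP-D3(BJ)/def2-TZVP, 26.5 kcal/mol at PBE0-D3(BJ)/def2-SVP, 24.8 kcal/mol at PBE0-D3(BJ)/def2-TZVP and 27.8 kcal/mol at ωB97M-V/def2-TZVP. One by one, set against B3LYP-D3(BJ)/def2-SVP, B3LYP-D3(BJ)/def2-TZVP//B3LYP-D3(BJ)/def2-SVP lowers the barrier, counted from the reactant at its lowest located minimum, by 1.8 kcal/mol, both in electronic energy in the gas phase. In the same comparison, set against B3LYP-D3(BJ)/def2-SVP, PBE0-D3(BJ)/def2-SVP//B3LYP-D3(BJ)/def2-SVP raises the barrier, counted from the reactant at its lowest located minimum, by 2.1 kcal/mol, both in electronic energy in the gas phase. Lastly, set against B3LYP-D3(BJ)/def2-SVP, PBE0-D3(BJ)/def2-TZVP//B3LYP-D3(BJ)/def2-SVP moves the barrier, counted from the reactant at its lowest located minimum, by 0.5 kcal/mol, which counts as about the same, both in electronic energy in the gas phase.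

Continuum models of two solvents complete the survey. Going from the gas phase to a conductor-like polarizable continuum model of acetonitrile at B3LYP-D3(BJ)/def2-SVP, in electronic energy, moves the barrier, counted from the reactant at its lowest located minimum, by 0.4 kcal/mol, which counts as about the same. Similarly computed, going from the gas phase to the SMD (solvation model based on density) continuum model of acetonitrile at B3LYP-D3(BJ)/def2-SVP, in electronic energy, moves the barrier, counted from the reactant at its lowest located minimum, by 0.6 kcal/mol, which counts as about the same. For the other solvent, going from the gas phase to a conductor-like polarizable continuum model of toluene at B3LYP-D3(BJ)/def2-SVP, in electronic energy, moves the barrier, counted from the reactant at its lowest located minimum, by 0.2 kcal/mol, which counts as about the same. With its second model, going from the gas phase to the SMD (solvation model based on density) continuum model of toluene at B3LYP-D3(BJ)/def2-SVP, in electronic energy, moves the barrier, counted from the reactant at its lowest located minimum, by 0.4 kcal/mol, which counts as about the same.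

The step leads to the vinylketene. The path ends with a reaction energy in electronic energy between the minima at the two ends of the path at ωB97M-V/def2-TZVP//B3LYP-D3(BJ)/def2-SVP in the gas phase that comes to -6.6 kcal/mol. The same two ends also have a reaction energy in electronic energy between the minima at the two ends of the path at B3LYP-D3(BJ)/def2-SVP in the gas phase that comes to -10.9 kcal/mol. The two sides also show a reaction energy in electronic energy between the separate, relaxed molecules of the two sides at ωB97M-V/def2-TZVP//B3LYP-D3(BJ)/def2-SVP in the gas phase that comes to -6.7 kcal/mol. The blind forecast of -4.0 kcal/mol for the reaction energy in electronic energy between the separate, relaxed molecules of the two sides at ωB97M-V/def2-TZVP//B3LYP-D3(BJ)/def2-SVP in the gas phase was 2.7 kcal/mol too high.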